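Which bonds are made and broken in `C/[N+:7]([CH2-:2])=[CH:3]\C#N.C/[CH:1]=[CH:6]/C=O>>C[N:7]1[CH2:2][C@H:6](C=O)[C@@H:1](C)[C@@H:3]1C#N`, and how far does its barrier depend on the kind of calculation?

Two bonds have to be made, C3-C1 and C2-C6, and C1-C6 drops to a single bond; nothing is broken outright. The step drawn here, read from left to right, is a 1,3-dipolar cycloaddition of an azomethine ylide to an alkene.

Take the two molecules one at a time. The ylide carries a methyl group on N7, and N7 stands between the two carbons that react. C2 is a methylene end with a formal negative charge, and C3, joined to N7 by a double bond as drawn, bears one hydrogen and the cyano group. N7 holds the formal positive charge, and the molecule as a whole is neutral. Across that carbon-nitrogen double bond, C2 and the cyano group are drawn trans. In the alkene, C1 bears a methyl group and one hydrogen, C6 bears the aldehyde group and one hydrogen, and the methyl and aldehyde groups are drawn trans across C1-C6.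

The labels pair the ends. The new bond C3-C1 joins the cyano-bearing carbon to the methyl-bearing carbon, and the new bond C2-C6 joins the methylene end to the carbon with the aldehyde group. The product is a five-membered ring of N7, C2, C6, C1 and C3, with both formal charges gone and the ylide's carbon-nitrogen double bond now a single bond. C3, C1 and C6 are its three stereocentres, and N7 keeps its methyl group. The transition state of this step is endo, with the aldehyde's carbonyl group s-cis to the reacting C1-C6 double bond.

The geometries come from B3LYP-D3(BJ)/def2-SVP; the barriers, electronic energies in the gas phase, count from the complex of the two partners. Counted from the separated molecules this step's barrier at B3LYP/def2-SVP is 2.3 kcal/mol: the two first bind to a complex 1.7 kcal/mol below them, and it is from that complex that the climb to the saddle point starts; so the barriers here count from it. Keep basis-set superposition in mind: with a double-zeta basis, partners that sit close use each other's basis functions, so the complex and the saddle point both come out a few kcal/mol too low relative to the separated molecules. At B3LYP/def2-SVP this step's barrier is 4.0 kcal/mol, at B3LYP-D3(BJ)/def2-SVP 2.2 kcal/mol: a move by -1.8 kcal/mol. Its class, 308 steps computed alike, has a median of -2.1 kcal/mol for that change, with eight of ten from -3.2 kcal/mol to -1.3 kcal/mol: this step lies inside that span. In eight of ten or more of these steps the class's median, added to the barrier at B3LYP/def2-SVP, gave the barrier at B3LYP-D3(BJ)/def2-SVP to within 1.1 kcal/mol: on a next step of the class computed alike allow for that much. This step's own sum, 1.9 kcal/mol, misses its barrier at B3LYP-D3(BJ)/def2-SVP by 0.3 kcal/mol: within the allowance; without the median added the miss is 1.8 kcal/mol; this step is one of the 308 steps counted.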